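I start with the drawing: `CC(=O)[N-:9]/[N+:7](C)=[N:3]/C.COC(=O)O[CH:5]=[CH2:6]>>COC(=O)O[C@H:5]1[N:3](C)[N:7](C)[N:9](C(C)=O)[CH2:6]1`. On the left, N9 carries the formal negative charge and an acetyl group. N7, the middle nitrogen, carries the formal positive charge and a methyl group. N3 stands at the other end of that chain, double-bonded to N7, with a methyl group of its own. In the alkene, C5 carries the oxygen of the methoxycarbonyloxy group, and C6 is the methylene end.

Now I map the atoms. N3 meets C5, and N9 meets C6. So the nitrogen with the acetyl group ends up on the methylene end. Two bonds form, N3-C5 and N9-C6. As drawn, from left to right, this step is a 1,3-dipolar cycloaddition of an azimine to an alkene. N3-N7 drops to a single bond, and C5-C6 drops to a single bond. The drawn product holds a five-membered ring, and its three nitrogens carry no formal charge. The transition state is endo, with the methoxycarbonyloxy group as the reference group.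

I have three questions. How high is the climb to this saddle point? What becomes of that number when the geometries stay and the level changes? Where does the step end?

I fix my convention before I write any energy: what follows is electronic energy at ωB97M-V/def2-TZVP on geometries from B3LYP-D3(BJ)/def2-SVP in the gas phase wherever nothing else is named, with each barrier counted from the separated molecules. For this endo saddle point, the calculation arrives at a barrier in electronic energy above the separated molecules at ωB97M-V/def2-TZVP//B3LYP-D3(BJ)/def2-SVP in the gas phase that comes to 16.6 kcal/mol.

Now I hold the geometries and change the level. The barrier in electronic energy above the separated molecules in the gas phase, always with the saddle point and the minima on both sides as optimised at B3LYP-D3(BJ)/def2-SVP, comes to 7.0 kcal/mol at B3LYP-D3(BJ)/def2-SVP, 14.7 kcal/mol at B3LYP-D3(BJ)/def2-TZVP, 6.1 kcal/mol at PBE0-D3(BJ)/def2-SVP, 10.2 kcal/mol at ωB97X-D/def2-SVP and 16.6 kcal/mol at ωB97M-V/def2-TZVP.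

I want each shift on its own, measured from the level that made the geometries. I take the larger basis set first. Set against B3LYP-D3(BJ)/def2-SVP, B3LYP-D3(BJ)/def2-TZVP//B3LYP-D3(BJ)/def2-SVP raises the barrier, counted from the separated molecules, by 7.7 kcal/mol, both in electronic energy in the gas phase. I stay with the small basis set for the next comparison. Set against B3LYP-D3(BJ)/def2-SVP, PBE0-D3(BJ)/def2-SVP//B3LYP-D3(BJ)/def2-SVP moves the barrier, counted from the separated molecules, by 0.8 kcal/mol, which counts as about the same, both in electronic energy in the gas phase. One comparison remains. Set against B3LYP-D3(BJ)/def2-SVP, ωB97X-D/def2-SVP//B3LYP-D3(BJ)/def2-SVP raises the barrier, counted from the separated molecules, by 3.3 kcal/mol, both in electronic energy in the gas phase.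

That leaves the end of the path. The step has a -30.8 kcal/mol reaction energy in electronic energy between the minima at the two ends of the path at ωB97M-V/def2-TZVP//B3LYP-D3(BJ)/def2-SVP in the gas phase. The calculation also has a -28.0 kcal/mol reaction energy in electronic energy between the minima at the two ends of the path at B3LYP-D3(BJ)/def2-SVP in the gas phase.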